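In `C[C@@H]1[C@@H](Sc2ccccc2)[C@@H:2]2[CH:5]=[N:6][C@H:8]1[N:4]=[N:7]2>>C[C@@H]1[C@@H](Sc2ccccc2)[CH:2]=[CH:5][N:6]=[CH:8]1.[N:7]#[N:4]`, C2-N7 and N4-C8 have to break, and the multiple bonds to be made are C2-C5 and C8-N6, both double, and N7-N4, triple. The step drawn here, read from left to right, is a retro-Diels-Alder loss of dinitrogen from the bicyclic adduct of an azine and an alkene. The reactant `C[C@H]1[C@H:8]2[N:6]=[CH:5][C@H:2]([N:7]=[N:4]2)[C@@H]1Sc1ccccc1` is a bicycle with C2 and C8 as its bridgeheads, joined by three bridges of two atoms each. One bridge is the pair N4 and N7, linked by a double bond, with N7 attached to C2 and N4 attached to C8. A second bridge is the pair C5 and N6, also linked by a double bond, with C5 attached to C2 and N6 attached to C8. Bridgehead C8 therefore carries two nitrogen atoms, whereas bridgehead C2 carries one nitrogen atom and the carbon C5. The third bridge is a pair of saturated carbons: the one attached to C2 bears a phenylthio group, bonded through sulfur, and the one attached to C8 bears a methyl group. C2, C5 and C8 each carry one hydrogen. Two molecules stand on the product side. One is dinitrogen `[N:7]#[N:4]`, made up of N7 and N4. The other is `C[C@H]1[CH:8]=[N:6][CH:5]=[CH:2][C@@H]1Sc1ccccc1`, a six-membered ring of C2, C5, N6, C8 and the two saturated carbons, with N6 as its one nitrogen atom. In this ring, N6-C5 drops to a single bond. The drawn chain from C2 through C5 and N6 to C8 has double, single and double bonds in turn. No pair of atoms that stands apart in the reactant is bonded in the products. A reaction energy is the difference between the separate, relaxed molecules of the two sides; both levels are run on one set of geometries, from B3LYP-D3(BJ)/def2-SVP; the comparison is of electronic energies in the gas phase. For this step the calculation gives a reaction energy of -37.7 kcal/mol at M06-2X/def2-TZVP and of -35.3 kcal/mol at ωB97M-V/def2-TZVP: the reaction energy shifts by +2.4 kcal/mol. Among the 538 steps counted for this class, shifts run from +1.8 kcal/mol to +2.5 kcal/mol in eight cases of ten, with a median of +2.1 kcal/mol; among those counted, this step lies inside that span. For a further step of this class, the class's rule gives its reaction energy at ωB97M-V/def2-TZVP as the one at M06-2X/def2-TZVP plus 2.1 kcal/mol, allowing 0.4 kcal/mol, as far as that span reaches from the median; the margin is on the shift between the two levels alone, not on how accurate either level is. Worked on this step, -37.7 kcal/mol plus 2.1 kcal/mol makes -35.6 kcal/mol; the value computed at ωB97M-V/def2-TZVP is -35.3 kcal/mol; 0.3 kcal/mol apart, inside the margin.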